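Which groups sit on or next to the reacting atoms of `C[C:6]#[N+:9][CH-:10][C:4](C(F)(F)F)=[C:5](C)[CH3:8]>>C/[CH:6]=[N:9]/[CH:10]=[C:4](/C(F)(F)F)[C:5](C)=[CH2:8]`?

The step drawn here, read from left to right, is a [1,6] shift of hydrogen from a methyl group, cis to the dipole on the far carbon of the vinyl group, to the nitrile carbon of a C-vinyl nitrile ylide, giving a 2-azatriene.

C8 is a methyl carbon on C5, and C5 carries another methyl group as well. C5 is double-bonded to C4, which bears the trifluoromethyl group and C10. C10 carries one hydrogen and the formal negative charge, and it is joined to N9, which carries the formal positive charge. N9 is triple-bonded to C6, and C6 bears a methyl group of its own.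

Which bonds to hydrogen change? H8-C8 breaks and H8-C6 forms, so H8 passes from C8 to C6. C8 becomes a methylene end with two hydrogens.

What is the molecule on the product side? It is an open chain with no formal charge and three double bonds. C8-C5 rises to a double bond. C5-C4 drops to a single bond. C4-C10 rises to a double bond. The triple bond at N9 is drawn as a double bond, and C6 now carries the former H8 and its methyl group.

By reaction energy is meant the difference between the reactant and the product, each at its lowest located minimum; the two levels differ in how the energy is computed, not in the structures: the geometries are those of B3LYP-D3(BJ)/def2-SVP; electronic energies in the gas phase are used throughout.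

This step's reaction energy reads -22.6 kcal/mol at B3LYP-D3(BJ)/def2-SVP and -27.3 kcal/mol at ωB97M-V/def2-TZVP; the shift is -4.7 kcal/mol.

For this class (166 counted steps), shifts run from -5.5 kcal/mol to -2.6 kcal/mol in eight cases of ten, with a median of -4.0 kcal/mol; this step, one of those counted, lies inside that span.

For a further step of this class, take 4.0 kcal/mol off its reaction energy at B3LYP-D3(BJ)/def2-SVP to estimate the one at ωB97M-V/def2-TZVP, usually to within 1.5 kcal/mol (how far that span reaches from its median); what the margin covers is the shift's spread among the counted steps, not the error of either level.

For this step the rule yields -22.6 kcal/mol less 4.0 kcal/mol, that is -26.6 kcal/mol; the calculation at ωB97M-V/def2-TZVP has -27.3 kcal/mol; the two values lie 0.7 kcal/mol apart, inside the margin; without the median shift the two values lie 4.7 kcal/mol apart.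

How often such an estimate holds was counted on some computed cases of the class; for further cases it may hold less often.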